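In `CC(=O)[C:2]#[N+:1][O-:8]` the carbon C2 carries an acetyl group on one side and is triply bonded to N1 on the other; N1 bears the formal positive charge and its neighbour O8 the negative one. In `C[C:5](C)=[CH2:7]` the double bond C7-C5 joins an unsubstituted methylene end, C7, to a carbon, C5, that holds two methyl groups. The product `CC(=O)[C:2]1=[N:1][O:8][C:5](C)(C)[CH2:7]1` shows what has to happen. C2-C7 forms between the acetyl-bearing carbon and the methylene end. O8-C5 forms between the oxygen and the dimethyl-substituted carbon. The bond C2-N1, drawn triple in the reactant, is drawn double in the product. C7-C5 drops to a single bond. The formal charges on N1 and O8 are gone in the product, and the two methyl groups stand next to the ring oxygen. The whole change reads `CC(=O)[C:2]#[N+:1][O-:8].C[C:5](C)=[CH2:7]>>CC(=O)[C:2]1=[N:1][O:8][C:5](C)(C)[CH2:7]1`. At the saddle point the reacting atoms C2, N1, O8, C5 and C7 form a ring of five atoms.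

The saddle point and the minima on both sides were optimised at B3LYP-D3(BJ)/def2-SVP, and every other level enters as a single point on those geometries. On conventions, the level is B3LYP-D3(BJ)/def2-SVP in the gas phase and the energies are given in electronic energy, unless something else is named; a barrier is counted from the separated molecules. Two questions are open. What does going from the level of the geometries to each of the three other levels do to the barrier? And how high does the barrier then stand at each of them?

The shifts come first, one level after another. With the basis set of the geometries kept, going from B3LYP-D3(BJ)/def2-SVP to PBE0-D3(BJ)/def2-SVP//B3LYP-D3(BJ)/def2-SVP, in electronic energy in the gas phase, moves the barrier, counted from the separated molecules, by 0.6 kcal/mol, which counts as about the same. For the next level, going from B3LYP-D3(BJ)/def2-SVP to M06-2X/6-311+G(d,p)//B3LYP-D3(BJ)/def2-SVP, in electronic energy in the gas phase, raises the barrier, counted from the separated molecules, by 4.4 kcal/mol. For the remaining one, going from B3LYP-D3(BJ)/def2-SVP to ωB97M-V/def2-TZVP//B3LYP-D3(BJ)/def2-SVP, in electronic energy in the gas phase, raises the barrier, counted from the separated molecules, by 4.8 kcal/mol.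

Now the barriers themselves, in the same order. The level of the geometries yields a barrier of 4.4 kcal/mol in electronic energy above the separated molecules at B3LYP-D3(BJ)/def2-SVP in the gas phase. The single points on the same structures then give a barrier of 5.1 kcal/mol in electronic energy above the separated molecules at PBE0-D3(BJ)/def2-SVP//B3LYP-D3(BJ)/def2-SVP in the gas phase. Next comes a barrier of 8.8 kcal/mol in electronic energy above the separated molecules at M06-2X/6-311+G(d,p)//B3LYP-D3(BJ)/def2-SVP in the gas phase. The series of barriers closes with a barrier of 9.2 kcal/mol in electronic energy above the separated molecules at ωB97M-V/def2-TZVP//B3LYP-D3(BJ)/def2-SVP in the gas phase.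

The reaction energies are taken in that order too. For the ring closure the optimisations give a -50.3 kcal/mol reaction energy in electronic energy between the separate, relaxed molecules of the two sides at B3LYP-D3(BJ)/def2-SVP in the gas phase. The second level has a -56.8 kcal/mol reaction energy in electronic energy between the separate, relaxed molecules of the two sides at PBE0-D3(BJ)/def2-SVP//B3LYP-D3(BJ)/def2-SVP in the gas phase. The third has a -56.8 kcal/mol reaction energy in electronic energy between the separate, relaxed molecules of the two sides at M06-2X/6-311+G(d,p)//B3LYP-D3(BJ)/def2-SVP in the gas phase. The calculation ends with a -57.2 kcal/mol reaction energy in electronic energy between the separate, relaxed molecules of the two sides at ωB97M-V/def2-TZVP//B3LYP-D3(BJ)/def2-SVP in the gas phase.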